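`FC(F)(F)[C:9]#[N+:5][O-:2].O=C1C=CC(=O)[CH:8]=[C:6]1Cl`

Two bonds have to be made in this step, C9-C6 and O2-C8, and none has to be broken outright. In `FC(F)(F)[C:9]#[N+:5][O-:2]` the carbon C9 carries the trifluoromethyl group and is joined through N5 to the oxide oxygen O2. In `O=C1C=CC(=O)[CH:8]=[C:6]1Cl` the ring carbon C6 bears the chlorine and is doubly bonded to C8, which bears a hydrogen; each of the two carbons is flanked by a carbonyl group. When the new bonds close, C9-N5 drops to a double bond and C6-C8 drops to a single bond, and the product `O=C1C=CC(=O)[C@@H:8]2[O:2][N:5]=[C:9](C(F)(F)F)[C@:6]12Cl` holds a five-membered ring of carbon, nitrogen and oxygen fused to the six-membered carbocycle. At the saddle point the reacting atoms form a ring of five atoms.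

The saddle point and the minima on both sides of it were optimised at B3LYP-D3(BJ)/def2-SVP in the gas phase; the two further levels treated below are single points on those geometries. What remains open is a matter of numbers. How high is the barrier at the level of the geometries, and by how much does the figure differ at each of the other two? For all energies, barriers are counted from the separated molecules; unless something else is named they are given in electronic energy, in the gas phase, at B3LYP-D3(BJ)/def2-SVP.

The shifts are taken up now, and the absolute values after them. For the second level, in electronic energy in the gas phase, the change from B3LYP-D3(BJ)/def2-SVP to B3LYP-D3(BJ)/def2-TZVP//B3LYP-D3(BJ)/def2-SVP raises the barrier, counted from the separated molecules, by 4.3 kcal/mol. For the third level, in electronic energy in the gas phase, the change from B3LYP-D3(BJ)/def2-SVP to M06-2X/def2-TZVP//B3LYP-D3(BJ)/def2-SVP raises the barrier, counted from the separated molecules, by 8.4 kcal/mol.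

As for the barriers themselves, in the same order of levels, on the geometries optimised at B3LYP-D3(BJ)/def2-SVP, the saddle point's and those of the minima on both sides, the barrier in electronic energy above the separated molecules in the gas phase comes to 9.7 kcal/mol at B3LYP-D3(BJ)/def2-SVP, 14.1 kcal/mol at B3LYP-D3(BJ)/def2-TZVP and 18.2 kcal/mol at M06-2X/def2-TZVP.

The reaction energies belong to a separate question, namely how the two sides of the step compare. The geometry's own level yields a -33.8 kcal/mol reaction energy in electronic energy between the separate, relaxed molecules of the two sides at B3LYP-D3(BJ)/def2-SVP in the gas phase. The second level returns a -27.7 kcal/mol reaction energy in electronic energy between the separate, relaxed molecules of the two sides at B3LYP-D3(BJ)/def2-TZVP//B3LYP-D3(BJ)/def2-SVP in the gas phase. For the third level the result is a -36.5 kcal/mol reaction energy in electronic energy between the separate, relaxed molecules of the two sides at M06-2X/def2-TZVP//B3LYP-D3(BJ)/def2-SVP in the gas phase.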